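In `COC(=O)C[n:2]1[n:5][c:6](-c2ccccc2)[o:3][c:4]1=O>>COC(=O)C[N-:2][N+:5]#[C:6]c1ccccc1.O=[C:4]=[O:3]`, which bonds have to change, and how high is the barrier?

Two bonds have to break, C6-O3 and N2-C4, and the drawing needs no new bond between atoms that start unbonded. Take the ring apart atom by atom. It has five atoms: N2, N5, C6, O3 and C4, in that order around the ring. N2 carries the methylene group of the ester side chain, C6 carries the phenyl group, and C4 carries the exocyclic carbonyl oxygen.

Cut C6-O3 and N2-C4 and the ring opens into two fragments. One fragment is C4 with O3 and the carbonyl oxygen, which is carbon dioxide: C4-O3 rises to a double bond, beside the carbonyl bond already drawn on C4. C4 keeps both oxygens and gives up N2. O3 stays on C4 and parts from C6.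

The other fragment is the chain N2, N5, C6, with the side chain at one end and the phenyl group at the other. This is a nitrile imine. C6-N5 is a ring bond in the reactant and is drawn as a triple bond in the product. N5 bears a formal positive charge there and N2 a formal negative charge, and N5-N2 links these two charged atoms. N5 is the one ring atom that keeps both its neighbours.

The ester group and the phenyl group stand outside the bonds that change: each appears on the same atom in the product. One molecule goes in and two come out, with no other reagent. What remains is the height of the saddle point that leads from the ring to these two fragments.

No structure was relaxed in a solvent: each number there rests on single points at the gas-phase geometries and is set against the gas phase; energies are electronic, at B3LYP-D3(BJ)/def2-SVP, the barrier counted from the minimum at the reactant end of the path; 0.5 kcal/mol or less counts as about the same. For this ring opening the calculation arrives at a barrier of 52.8 kcal/mol in the gas phase. For acetonitrile, the conductor-like model lowers the barrier by 3.9 kcal/mol; SMD lowers it by 3.2 kcal/mol. For toluene, the conductor-like model lowers the barrier by 2.1 kcal/mol; SMD lowers it by 1.6 kcal/mol. Acetonitrile leaves the barrier 1.8 kcal/mol below where toluene leaves it, both in the conductor-like model. Charges are IAO charges. The labelled atoms are the ring atoms of the reactant as drawn, the nitrogens N2 and N5, the phenyl-bearing carbon C6, the ring oxygen O3 and the carbonyl carbon C4: C6-O3 and N2-C4 break, and C6-N5, C4-O3 and N5-N2 change in order. At the transition state the labelled atoms bear about as much charge, signs aside, as at the reactant end of the path. Of every 100 steps computed alike whose labelled atoms bear about as much charge, signs aside, at the transition state, acetonitrile in the conductor-like model lowers the barrier in 46, leaves it about the same in 36 and raises it in 18: this step is one of the 46 with the lower barrier; in SMD acetonitrile lowers this step's barrier.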